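In `C[C@@:9]1(c2ccc(Br)cc2)[CH:8]=[CH:2][CH2:3][S:7]1(=O)=O`, the sulfur S7 carries two oxygens and is bonded to two carbons. One of them, C9, also bears a methyl group and a para-bromophenyl ring, which leaves it with no hydrogen. The other, C3, is a methylene group. C8 and C2 each carry one hydrogen and are joined by the double bond of the drawing, C8 to C9 and C2 to C3. The reactant is a five-membered ring.

Which bonds have to change? The reaction as drawn is `C[C@@:9]1(c2ccc(Br)cc2)[CH:8]=[CH:2][CH2:3][S:7]1(=O)=O>>C/[C:9](c1ccc(Br)cc1)=[CH:8]/[CH:2]=[CH2:3].O=[S:7]=O`. Both bonds to sulfur go: C9-S7 and C3-S7 break. C9-C8 and C2-C3 rise to double bonds, and C8-C2 drops to a single bond. The methyl group and the bromophenyl ring stay on C9 in the diene `C=C/C=C(/C)c1ccc(Br)cc1`, and S7 leaves with its two oxygens as `O=S=O`.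

As drawn, from left to right, this step is a cheletropic loss of sulfur dioxide from a 3-sulfolene to a diene.

The saddle point of this step and the minima on both sides were optimised at B3LYP-D3(BJ)/def2-SVP in the gas phase. The levels B3LYP/def2-SVP, PBE0-D3(BJ)/def2-SVP and ωB97X-D/def2-TZVP are single points on those geometries. Two questions are open: how high is the barrier, and how far does the number differ from level to level?

What follows is electronic energy at B3LYP-D3(BJ)/def2-SVP in the gas phase wherever nothing else is named, with each barrier counted from the reactant at its lowest located minimum.

What does the dispersion term do to this barrier? At B3LYP-D3(BJ)/def2-SVP, in electronic energy, the D3(BJ) dispersion term moves the barrier, counted from the reactant at its lowest located minimum, by 0.1 kcal/mol, which counts as about the same.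

What does a change to another functional on the same basis set do? Going from B3LYP-D3(BJ)/def2-SVP to PBE0-D3(BJ)/def2-SVP//B3LYP-D3(BJ)/def2-SVP, in electronic energy in the gas phase, raises the barrier, counted from the reactant at its lowest located minimum, by 7.3 kcal/mol.

And a change of functional and basis set at once? Going from B3LYP-D3(BJ)/def2-SVP to ωB97X-D/def2-TZVP//B3LYP-D3(BJ)/def2-SVP, in electronic energy in the gas phase, raises the barrier, counted from the reactant at its lowest located minimum, by 13.0 kcal/mol.

With the shifts settled, how high is the barrier itself at each of these levels? Keeping the structures of the saddle point and of the minima on both sides as B3LYP-D3(BJ)/def2-SVP gave them, the barrier in electronic energy above the reactant at its lowest located minimum in the gas phase is 17.9 kcal/mol at B3LYP-D3(BJ)/def2-SVP, 17.8 kcal/mol at B3LYP/def2-SVP, 25.2 kcal/mol at PBE0-D3(BJ)/def2-SVP and 30.9 kcal/mol at ωB97X-D/def2-TZVP.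

Where do the separated products lie against the reactant, taking the levels in the same order? The step comes with a reaction energy in electronic energy between the separate, relaxed molecules of the two sides at B3LYP-D3(BJ)/def2-SVP in the gas phase that comes to 6.7 kcal/mol. Next stands a reaction energy in electronic energy between the separate, relaxed molecules of the two sides at B3LYP/def2-SVP//B3LYP-D3(BJ)/def2-SVP in the gas phase that comes to -3.7 kcal/mol. Then comes a reaction energy in electronic energy between the separate, relaxed molecules of the two sides at PBE0-D3(BJ)/def2-SVP//B3LYP-D3(BJ)/def2-SVP in the gas phase that comes to 17.3 kcal/mol, and the last entry is a reaction energy in electronic energy between the separate, relaxed molecules of the two sides at ωB97X-D/def2-TZVP//B3LYP-D3(BJ)/def2-SVP in the gas phase that comes to 11.8 kcal/mol.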